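The alkene `N#CC[CH:9]=[CH2:7]` has a bare methylene end at C7, while C9 carries one hydrogen and a methylene group that bears the cyano group. Its partner `Fc1c(F)c(F)c([C:4](=[O:1])[O:5][OH:6])c(F)c1F` has C4 as a carbonyl carbon, doubly bonded to O1 and singly bonded to O5. C4 also stands on a benzene ring with fluorine on all five remaining ring carbons, and the chain runs on from O5 to O6 and ends at H6. On the right stand the epoxide `N#CC[C@@H:9]1[CH2:7][O:6]1` and pentafluorobenzoic acid `Fc1c(F)c(F)c([C:4]([OH:1])=[O:5])c(F)c1F`. As drawn, from left to right, this step is an epoxidation of an alkene by a peracid (the Prilezhaev reaction).

O6 is the atom that changes partners. C7-O6 forms and C9-O6 forms, while O6-O5 breaks and O6-H6 breaks. The ring of the epoxide has three members: two carbons and one oxygen. C7-C9 drops to a single bond. In the epoxide, C7 carries two hydrogens, and C9 carries its hydrogen and the methylene group with the cyano group, and the drawing gives C9 a defined configuration. On the acid side, H6 passes from O6 to O1, where H6-O1 is a new bond. C4-O1 drops to a single bond and O5-C4 rises to a double bond. O1 is now the hydroxyl oxygen of the acid and O5 its carbonyl oxygen, the role that O1 has in the peracid.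

Each reaction energy is taken between the separate, relaxed molecules of the two sides; all energies are electronic energies in the gas phase; the geometries come from B3LYP-D3(BJ)/def2-SVP and stay the same at both levels. This step's reaction energy is -54.1 kcal/mol at M06-2X/def2-TZVP and -50.5 kcal/mol at ωB97M-V/def2-TZVP: a shift of +3.6 kcal/mol. In this class, with 503 steps counted, the shift has a median of +3.1 kcal/mol, eight of ten from +2.5 kcal/mol to +3.8 kcal/mol; among those counted, this step lies inside that span. On a further step of the class, the estimate of the reaction energy at ωB97M-V/def2-TZVP is the value at M06-2X/def2-TZVP plus 3.1 kcal/mol, with a margin of 0.7 kcal/mol, that span's farthest reach from its median; the margin tells how well the one level can stand in for the other in this class, not how accurate either is. This step by the rule: -54.1 kcal/mol plus 3.1 kcal/mol comes to -51.0 kcal/mol, against -50.5 kcal/mol at ωB97M-V/def2-TZVP; the difference, 0.5 kcal/mol, is inside the margin.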